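Student: How much does the barrier of this step depend on the kind of calculation, and what should I allow for on a next step of its sort?

Tutor: Start with what the drawing shows, `C/[CH:8]=[CH:4]\O.[H]/N=[C:6](/C)[N:3](C)O>>[H]/N=[C:6](/C)[CH:8](C)[CH:4](O)[N:3](C)O`. In the enol, the left-hand molecule, C4 carries a hydroxyl group and one hydrogen, and C8 carries a methyl group and one hydrogen; a double bond joins these two carbons. In the second molecule, C6 carries a methyl group and a doubly bonded nitrogen that bears one hydrogen, while N3 carries a methyl group and a hydroxyl group. C6 and N3 are bonded to each other. A carbon-carbon bond forms, a carbon-nitrogen bond forms, a carbon-nitrogen bond breaks and a carbon-carbon double bond becomes a single bond: this step and the other members of its class, steps that start from two molecules, taken from a public data set and computed anew, share this pattern of bonds. The sorting looks at the changing bonds and at which of them share an atom, at nothing beyond in the molecules; the members hold up to 10 non-hydrogen atoms.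

Take the bonds by their labels. N3-C6 breaks, and its two atoms go to the two ends of the enol's double bond. C6-C8 forms at the carbon with the methyl group, and N3-C4 forms at the carbon with the hydroxyl group. C4-C8 drops to a single bond. Two bonds form and one breaks in this one step, and at the saddle point C4, C8, C6 and N3 make a ring of four atoms. The two molecules end as one open chain. In it, C8 bears C6, C4, its methyl group and its hydrogen, and C4 bears N3, C8, its hydroxyl group and its hydrogen. C6 and N3 now stand apart, with C8 and C4 between them.

Both barriers are electronic energies in the gas phase, counted from the separated molecules, on geometries from B3LYP-D3(BJ)/def2-SVP. At M06-2X/def2-TZVP this step's barrier is 53.5 kcal/mol, at ωB97M-V/def2-TZVP 53.7 kcal/mol: a move by +0.2 kcal/mol. That move has a median of -0.9 kcal/mol in its class (217 steps computed alike) and runs from -2.0 kcal/mol to +0.2 kcal/mol in eight of ten: this step lies at the upper edge of that span. Here the allowance outweighs the class's median move, -0.9 kcal/mol; for a next step computed alike expect the barrier at ωB97M-V/def2-TZVP within 1.1 kcal/mol of its barrier at M06-2X/def2-TZVP plus the class's median: of the steps counted, eight of ten or more bear that out. Left as it stands, this step's 53.5 kcal/mol at M06-2X/def2-TZVP lies 0.2 kcal/mol from its barrier at ωB97M-V/def2-TZVP; once the median is added the distance is 1.1 kcal/mol (the sum: 52.6 kcal/mol): within the allowance; for this one step adding the median widens the miss. This step is one of the 217 steps counted.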